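`N#CC[N:1]=[N+:7]=[N-:2].C[C:3]#[C:4]C#N`

You asked: when the group on C4 of the alkyne is exchanged, what else changes from member to member along with the barrier of its ring closure with the azide?

Let us begin with the bonds that have to be made. Two bonds form, N1-C4 and N2-C3, and none breaks as drawn. N1 is the azide nitrogen that carries the cyanomethyl group, N2 is the terminal nitrogen, and N7 stands between them. As drawn, N7 bears the formal positive charge and N2 the formal negative charge. On the other partner, C3 and C4 are the two carbons of the triple bond. Three more bonds belong in the account: C4-C3, a triple bond in the alkyne, and N1-N7 and N7-N2, both double bonds in the azide as drawn. Each of them links the same two atoms in the product, where all are aromatic ring bonds.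

All four members start from the same azide, `N#CCN=[N+]=[N-]`. The product in each case is a five-membered ring of three nitrogens and two carbons, a triazole, and it carries no formal charges as drawn. With the labels in place, the cyano member runs `N#CC[N:1]=[N+:7]=[N-:2].C[C:3]#[C:4]C#N>>C[c:3]1[n:2][n:7][n:1](CC#N)[c:4]1C#N`. Walk round its ring and you meet N1, N7, N2, C3 and C4, and then N1 again. The same order of atoms holds in the other three members, whose labels are shared with this one.

What differs, then? The alkyne partners are `C[C:3]#[C:4]C#N` with the cyano group, `C[C:3]#[C:4]SC` with the methylthio group, `C[C:3]#[C:4]COC` with the methoxymethyl group and `C[C:3]#[C:4]CC` with the ethyl group. C3 bears a methyl group in all four. The varied group stands on C4, and C4 is itself a reacting atom, so the change sits directly on a carbon that takes up a new bond. In the product that group lies on the ring carbon bonded to N1, next to the nitrogen with the cyanomethyl group, as in `CS[c:4]1[c:3](C)[n:2][n:7][n:1]1CC#N`. The methyl group lies on the ring carbon bonded to N2.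

Now sort the members by the atom that is attached to C4. In the cyano member it is a carbon triple-bonded to nitrogen. In the methylthio member it is sulfur. In the methoxymethyl and ethyl members it is a methylene carbon, and these two part company at the next atom along: oxygen in the methoxymethyl group, a methyl carbon in the ethyl group. That gives three kinds of attachment across four members.

The open questions can now be put. How high is the barrier in each member? And which other quantity changes from one member to the next? Heights need a convention, and this one serves for the whole answer. What follows is electronic energy at ωB97M-V/def2-TZVP on geometries from B3LYP-D3(BJ)/def2-SVP in the gas phase wherever nothing else is named, with each barrier counted from the complex of the two partners.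

Set the cyano group beside the methylthio group, the two attachments that occur once each: the barrier in electronic energy above the complex of the two partners at ωB97M-V/def2-TZVP//B3LYP-D3(BJ)/def2-SVP in the gas phase for the cyano member, 24.1 kcal/mol, and that for the methylthio member, 24.9 kcal/mol, are about the same. Now take the pair that share a methylene carbon on C4: the barrier in electronic energy above the complex of the two partners at ωB97M-V/def2-TZVP//B3LYP-D3(BJ)/def2-SVP in the gas phase for the ethyl member, 23.2 kcal/mol, is lower than that for the methoxymethyl member, 24.9 kcal/mol. Across all four members the calculation finds a range of 1.7 kcal/mol between the lowest and the highest value of the barrier in electronic energy above the complex of the two partners at ωB97M-V/def2-TZVP//B3LYP-D3(BJ)/def2-SVP in the gas phase in the series. Beside that stands a range of 2.7 kcal/mol between the lowest and the highest value of the barrier in electronic energy above the complex of the two partners at B3LYP-D3(BJ)/def2-SVP in the gas phase in the series.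

Take the other quantities one at a time, beginning with the overall energy change. Where do the members stand in the energy between the two ends of the path? In rising order of the reaction energy in electronic energy between the minima at the two ends of the path at ωB97M-V/def2-TZVP//B3LYP-D3(BJ)/def2-SVP in the gas phase: the methylthio member, -68.7 kcal/mol, and the ethyl member, -68.6 kcal/mol, about the same; the methoxymethyl member, -67.3 kcal/mol; the cyano member, -64.1 kcal/mol.

The next questions concern the transition state, and they need bond orders and charges. By bond order is meant the Wiberg bond order in the IAO basis, by charge the IAO charge, at B3LYP-D3(BJ)/def2-SVP. Where on the path does the transition state stand? The transition state is early in all four members.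

Which of the two new bonds has come further, N1-C4 or N2-C3? Begin with the two attachments that occur once each. N1-C4 stands at 21% of its change in bond order at the transition state of the cyano member, and N2-C3 stands at 24% of its change in bond order. Now sulfur on the reacting carbon: N1-C4 stands at 21% of its change in bond order at the transition state of the methylthio member, and N2-C3 stands at 23% of its change in bond order. Reading the two new bonds against each other in this pair, at the transition state of the cyano member, N2-C3 and N1-C4 are about equally far along, and at the transition state of the methylthio member, N2-C3 and N1-C4 are about equally far along.

The pair with the methylene carbon gets the same questions. N1-C4 stands at 21% of its change in bond order at the transition state of the methoxymethyl member, and N2-C3 stands at 22% of its change in bond order. With a methyl carbon at the next atom along, N1-C4 stands at 19% of its change in bond order at the transition state of the ethyl member, and N2-C3 stands at 23% of its change in bond order. For this pair, N2-C3 and N1-C4 are about equally far along at the transition state of the methoxymethyl member, and at the transition state of the ethyl member, N2-C3 and N1-C4 are about equally far along.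

Charge is the last quantity. C4 is the atom that bears the varied group. What charge does it carry, member by member? In rising order of the charge on C4 at the transition state: the methylthio member, -0.20 e; the cyano member, -0.09 e; the methoxymethyl member, -0.06 e; the ethyl member, -0.02 e. And what of C3, the carbon with the methyl group, which is the same in all four? In rising order of the charge on C3 at the transition state: the methylthio member, -0.06 e, and the ethyl member, -0.05 e, and the methoxymethyl member, -0.04 e, about the same; the cyano member, 0.04 e.

That leaves the azide, whose atoms N1 and N2 meet those two carbons. Does anything differ there? With the cyano group on the alkyne, the calculation places -0.19 e on N1 at the transition state of the cyano member and -0.13 e on N2. The methylthio partner brings -0.21 e on N1 at the transition state of the methylthio member and -0.13 e on N2. Opposite the methoxymethyl group we meet -0.21 e on N1 at the transition state of the methoxymethyl member and -0.15 e on N2. Opposite the ethyl group stand -0.23 e on N1 at the transition state of the ethyl member and -0.14 e on N2.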